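`C/[CH:2]=[C:1](/C)[C:4](=[O:9])[NH:7]N`

N7-C2 forms and N7-C4 breaks in this reaction: `C/[CH:2]=[C:1](/C)[C:4](=[O:9])[NH:7]N>>C[C@@H:2]([C:1](C)=[C:4]=[O:9])[NH:7]N`. The bonds that change in this step: a carbon-nitrogen bond forms, a carbon-nitrogen bond breaks, a carbon-carbon single bond becomes a double bond and a carbon-carbon double bond becomes a single bond; the members of its class, steps that start from one molecule, drawn from two public data sets and recomputed here, share this pattern. For the class it counts which bonds change and which of them share an atom, nothing else in the molecule; no member has more than 9 non-hydrogen atoms.

What is the reactant? It is an unsaturated hydrazide. C4 is its carbonyl carbon, double-bonded to O9 and single-bonded to C1 and to N7. N7 carries one hydrogen and a terminal amino group. C1 and C2 share the double bond of the alkene: C1 carries a methyl group and C4, and C2 carries a methyl group and one hydrogen.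

Which carbon holds N7 at each end of the step? In the reactant it is the carbonyl carbon C4. In the product it is C2, the alkene carbon two bonds away from C4.

What do the reacting atoms form at the saddle point? C1, C2, C4 and N7 form a four-membered ring there, and O9 lies outside it.

What is new in the product? C1-C2 drops to a single bond and C4-C1 rises to a double bond. The product is a ketene, with C4 double-bonded to both C1 and O9. C2 now bears N7, a methyl group and one hydrogen, and it is a stereocentre.

Both barriers count from the minimum at the reactant end of the path, at B3LYP-D3(BJ)/def2-SVP in the gas phase, with geometries and harmonic frequencies of that level; in this class one molecule passes through the saddle point. No vibration is ever at rest; what all of them keep at absolute zero is the zero-point energy, and its change enters the barrier. This step's barrier: 59.2 kcal/mol in electronic energy, 57.6 kcal/mol with zero-point energy; the correction is -1.6 kcal/mol. Over 165 counted steps of the class: a median correction of -1.8 kcal/mol, -2.9 kcal/mol to -1.1 kcal/mol for four in five; this step's correction lies inside that range. For a further step of the class: its electronic barrier less 1.8 kcal/mol, margin 1.1 kcal/mol: enough in at least four of five counted steps. What the median correction gives here, 57.4 kcal/mol, misses the computed 57.6 kcal/mol by 0.2 kcal/mol: inside the margin.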